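Which bonds have to be made and which broken in `[F:5][C:8][F:1].CC(=O)OCC(C)(C)[C:3]#[CH:9]>>CC(=O)OCC(C)(C)[C:3]1=[CH:9][C@@:8]1([F:5])[F:1]`?

As drawn, from left to right, this step is an addition of a singlet carbene to an alkyne (a cyclopropene forms).

C8-C9 and C8-C3 are the two bonds that form, and no bond breaks. C9-C3, a triple bond in the reactant, is drawn as a double bond in the product.

What is the first molecule? It is difluorocarbene, `[F:5][C:8][F:1]`: C8 carries two atoms, F5 and F1, and has no formal charge.

What is the second? `[CH:9]#[C:3]C(C)(C)COC(C)=O` is a terminal alkyne. C9 bears one hydrogen. C3 bears a carbon with two methyl groups and a methylene group, and that methylene group is bonded to the singly bonded oxygen of an acetate ester.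

What does the product look like? In `CC(=O)OCC(C)(C)[C:3]1=[CH:9][C:8]1([F:5])[F:1]`, C3, C9 and C8 make up a three-membered ring. C8 is the one saturated ring atom, with four single bonds.

One level serves throughout, B3LYP-D3(BJ)/def2-SVP, and the energies are electronic; every structure stays as optimised in the gas phase; a solvent model changes the energy alone; barriers are heights above the separated molecules.

For this step the calculation gives a barrier of 4.7 kcal/mol in the gas phase and of 5.9 kcal/mol in a conductor-like polarizable continuum model of acetonitrile: the change of medium shifts the barrier by +1.2 kcal/mol.

With 101 steps of this class counted, the median of the shifts is +1.3 kcal/mol, and +0.9 kcal/mol to +1.7 kcal/mol is the span of eight in ten; this step, itself counted, lies within that span.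

When a further step of the class is taken up, add 1.3 kcal/mol to its barrier in the gas phase to estimate the one in the conductor-like model of acetonitrile, the margin being 0.4 kcal/mol, the farthest that the span runs from its median; what the margin covers is the shift's spread among the counted steps, not a model's error.

Worked through for this step, 4.7 kcal/mol plus 1.3 kcal/mol equals 6.0 kcal/mol; the calculation in the conductor-like model of acetonitrile gives 5.9 kcal/mol; the two lie 0.1 kcal/mol apart, inside the margin; with nothing added the gap would be 1.2 kcal/mol.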